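`CC(C)(C)[C:4](=[O:6])[SiH3:8]`

Study notes, acylsilane step. What sits where as drawn: C4 carries a tert-butyl group, a double bond to O6 and the silyl group through Si8, and Si8 has three hydrogens besides C4. O6 has no other neighbour than C4. The whole step as drawn: `CC(C)(C)[C:4](=[O:6])[SiH3:8]>>CC(C)(C)[C:4][O:6][SiH3:8]`. The step drawn here, read from left to right, is a 1,2-shift of silicon from carbon to oxygen in an acylsilane.

Reading the two sides against each other: Si8-O6 forms, Si8-C4 breaks, and C4-O6 drops to a single bond. On the right, C4 has two neighbours left, the tert-butyl carbon and O6, and O6 sits between C4 and Si8. None of the bonds inside the tert-butyl group changes as drawn.

The forecaster reasoned that silicon would prefer oxygen to carbon. It reasoned that the lone pair on O6 could reach Si8 during the pivot of the silyl group. The forecaster expected the Si8-O6 bond to change ahead of Si8-C4. The forecaster judged that the rupture of Si8-C4 would be the costly event. The forecaster pictured one continuous stage with Si8 bridging C4 and O6. The forecaster concluded that the right-hand structure would lie above the left-hand one, and that the transition state should be late. The forecaster argued that the barrier would come from trading the carbonyl double bond for a carbene and a silicon-oxygen bond.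

Two conventions for what comes next. Barriers are counted from the minimum at the reactant end of the path; unless something else is named they are given in electronic energy, in the gas phase, at B3LYP-D3(BJ)/def2-SVP. Also, by bond order is meant the Wiberg bond order in the IAO basis.

Start with Si8 and its distances to O6 and C4. 3% into the stretch of the path in which the bonds change, the electronic energy at B3LYP-D3(BJ)/def2-SVP in the gas phase stands at 29.8 kcal/mol above the minimum at the reactant end of the path; Si8-O6 is 2.13 Å long (bond order 0.14), Si8-C4 is 1.92 Å long (0.83).

Where does the transition state lie? The transition state comes at 52% of the stretch of the path in which the bonds change. The blind forecast that the transition state would be late holds: judged by how far the bond changes have come at the transition state, 64% on average (under 40% early, over 60% late), the transition state is late; the per cent of the stretch says where it lies on the way, which is another measure.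

For the height, the saddle point carries a barrier in electronic energy above the minimum at the reactant end of the path at ωB97M-V/def2-TZVP//B3LYP-D3(BJ)/def2-SVP in the gas phase that comes to 30.2 kcal/mol. Beside it stands a barrier in electronic energy above the minimum at the reactant end of the path at B3LYP-D3(BJ)/def2-SVP in the gas phase that comes to 37.7 kcal/mol. The blind forecast of 30.0 kcal/mol for the barrier in electronic energy above the minimum at the reactant end of the path at B3LYP-D3(BJ)/def2-SVP in the gas phase was 7.7 kcal/mol too low. At this level most of the barrier is paid while Si8-C4 is still largely intact, so the guess that its rupture would be the costly event does not hold.

Turning to the sequence: the blind forecast that Si8-O6 would change before Si8-C4 along the path stays open: the calculation does not settle it. As for the shape of the profile, the forecast that the path would run in one stage holds: the path has a single stage.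

Back to Si8 and the same two neighbours, O6 and C4, near the close of the stretch. 98% into the stretch of the path in which the bonds change, the electronic energy at B3LYP-D3(BJ)/def2-SVP in the gas phase stands at 36.2 kcal/mol above the minimum at the reactant end of the path; Si8-O6 is 1.74 Å long (bond order 0.64), Si8-C4 is 2.40 Å long (0.16). The calculation gives a reaction energy in electronic energy between the minima at the two ends of the path at B3LYP-D3(BJ)/def2-SVP in the gas phase that comes to 35.9 kcal/mol. This step's reaction energy is better taken from ωB97M-V/def2-TZVP, which on the same geometries gives +28.9 kcal/mol.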